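Start from the drawing: `Br[C:9]([CH:1]=[CH2:2])=[CH2:5].c1coc([CH:3]=[O:6])n1>>Br[C:9]1=[CH:1][CH2:2][C@@H:3](c2ncco2)[O:6][CH2:5]1`. On the left, `[CH2:2]=[CH:1][C:9](=[CH2:5])Br` carries its bromine on C9, and C9 stands between C1 and the methylene end C5. C1 is double-bonded to the other methylene end, C2. In `[O:6]=[CH:3]c1ncco1` the aldehyde carbon C3 is attached directly to the oxazole ring, at the ring carbon between oxygen and nitrogen, and O6 is the aldehyde oxygen. The bromine is therefore on the carbon next to C5, and the oxazole ring is on C3 itself.

The step drawn here, read from left to right, is a hetero-Diels-Alder reaction of a diene with a heterodienophile.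

Two bonds form: C2-C3 and C5-O6. C3-O6 drops to a single bond, and so do C2-C1 and C9-C5. C1-C9 rises to a double bond. The product `Br[C:9]1=[CH:1][CH2:2][C@@H:3](c2ncco2)[O:6][CH2:5]1` has a six-membered ring of C9, C1, C2, C3, O6 and C5, with the bromine on C9 and the oxazole ring on C3.

In the calculation, the saddle point and the minima on both sides were optimised at B3LYP-D3(BJ)/def2-SVP, and every other level below is a single point on those geometries. At the saddle point the reacting atoms form a ring of six atoms, and the shape is exo.

Open questions for these notes: how high is the barrier at the level of the geometry, what does each other level give, and what becomes of the reaction energy?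

Bookkeeping line for later: the setting, unless another is named: electronic energy, B3LYP-D3(BJ)/def2-SVP, the gas phase, with a barrier measured from the separated molecules.

The geometry's own level has a barrier that comes to 19.9 kcal/mol in electronic energy above the separated molecules at B3LYP-D3(BJ)/def2-SVP in the gas phase. For the two ends of the step, the same level has a reaction energy of -27.4 kcal/mol in electronic energy between the separate, relaxed molecules of the two sides at B3LYP-D3(BJ)/def2-SVP in the gas phase.

Next, a change of basis set alone. This single point has a barrier that comes to 23.5 kcal/mol in electronic energy above the separated molecules at B3LYP-D3(BJ)/def2-TZVP//B3LYP-D3(BJ)/def2-SVP in the gas phase. Its counterpart for the two ends is a reaction energy of -20.3 kcal/mol in electronic energy between the separate, relaxed molecules of the two sides at B3LYP-D3(BJ)/def2-TZVP//B3LYP-D3(BJ)/def2-SVP in the gas phase. In electronic energy in the gas phase, the change from B3LYP-D3(BJ)/def2-SVP to B3LYP-D3(BJ)/def2-TZVP//B3LYP-D3(BJ)/def2-SVP raises the barrier, counted from the separated molecules, by 3.6 kcal/mol.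

Now another functional on that same basis set. Here the calculation has a barrier that comes to 25.5 kcal/mol in electronic energy above the separated molecules at ωB97M-V/def2-TZVP//B3LYP-D3(BJ)/def2-SVP in the gas phase. The two ends stand at a reaction energy of -29.2 kcal/mol in electronic energy between the separate, relaxed molecules of the two sides at ωB97M-V/def2-TZVP//B3LYP-D3(BJ)/def2-SVP in the gas phase. In electronic energy in the gas phase, the change from B3LYP-D3(BJ)/def2-SVP to ωB97M-V/def2-TZVP//B3LYP-D3(BJ)/def2-SVP raises the barrier, counted from the separated molecules, by 5.6 kcal/mol.

Last, a third functional, back on the basis set of the geometry. This single point has a barrier that comes to 23.7 kcal/mol in electronic energy above the separated molecules at ωB97X-D/def2-SVP//B3LYP-D3(BJ)/def2-SVP in the gas phase. For the two ends it has a reaction energy of -34.0 kcal/mol in electronic energy between the separate, relaxed molecules of the two sides at ωB97X-D/def2-SVP//B3LYP-D3(BJ)/def2-SVP in the gas phase. In electronic energy in the gas phase, the change from B3LYP-D3(BJ)/def2-SVP to ωB97X-D/def2-SVP//B3LYP-D3(BJ)/def2-SVP raises the barrier, counted from the separated molecules, by 3.8 kcal/mol.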